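The forecaster could see the structures, the bonds that change, the level and the medium, and it knew what was being asked; it could see no number of the calculation. The reaction as drawn is `C[S:2]Cc1c(F)c(F)c(F)c(F)c1F.C=C[CH2:9][Br:6]>>C=C[CH2:9][S@@+:2](C)Cc1c(F)c(F)c(F)c(F)c1F.[Br-:6]`. As drawn, from left to right, this step is a bimolecular alkylation of a sulfide by an alkyl halide to a sulfonium salt. Partner A is `C[S:2]Cc1c(F)c(F)c(F)c(F)c1F`, which bears S2, and partner B is `C=C[CH2:9][Br:6]`, which bears Br6 and C9.

In partner A, S2 carries a methyl group and a methylene group, and that methylene is joined to a six-membered carbon ring bearing five fluorine atoms. In partner B, C9 is a methylene carbon that holds Br6 and stands next to a carbon-carbon double bond. The drawn change is plain: S2-C9 forms and C9-Br6 breaks. S2 ends up bonded to three carbon atoms and carries a formal positive charge, and the bromine leaves as bromide. Neither reactant carries a formal charge, whereas the products are a cation and an anion.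

The forecaster reasoned that a neutral nucleophile and a neutral electrophile must generate two ions along the path. It expected the acetonitrile continuum to stabilize the emerging ions and expected a barrier to remain all the same. The five fluorine atoms were expected to make the ring electron-withdrawing and to leave S2 somewhat weaker than the sulfur of a plain dialkyl sulfide. The forecaster pictured sulfur as a soft, polarizable nucleophile that should still pair well with a soft carbon electrophile. C9 was expected to be a favourable electrophile: the forecaster reasoned that the adjacent double bond would stabilize a partial positive charge there and that bromide would depart easily. The forecaster assumed that a primary carbon would offer low resistance. The forecaster concluded on one figure for the barrier from this balance of a deactivated sulfur, a good electrophile and a polar medium.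

For the geometry, the forecaster reasoned that bond formation to sulfur begins at longer range than to a first-row atom, so S2-C9 should still be long at the saddle point. C9-Br6 was expected to be stretched noticeably beyond its normal length. The forecaster thought that both bonds would be partial to a similar degree and that charge separation would be incomplete; it concluded that the transition state would be central.

What lengths do the two bonds take at the saddle point? The computed path begins with C9-Br6 measuring 2.01 Å at the reactant end of the path. The saddle point then has C9-Br6 measuring 2.70 Å at the transition state. The forecast of 2.42 Å for C9-Br6 was 0.28 Å too short. The new bond comes next, and the optimised structure has S2-C9 measuring 2.56 Å. For this distance, the forecast of 2.45 Å for S2-C9 was 0.11 Å too short, which counts as a hit. The product carries S2-C9 measuring 1.85 Å at the product end of the path. The three reacting atoms form an angle S2-C9-Br6 of 160° at the transition state.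

By bond order is meant the Wiberg bond order in the IAO basis, by charge the IAO charge, at B3LYP-D3(BJ)/ma-def2-SVP (with p functions on hydrogen). How far have the two bonds come? The saddle point has S2-C9 with a bond order of 0.34 at the transition state and C9-Br6 with a bond order of 0.32. S2-C9 has covered 36% of the way to its product bond order, and C9-Br6 has covered 66% of the way to its product bond order. The two forming and breaking bonds have made 51% of their change in bond order on average. On the position of the saddle point, the blind forecast that the transition state would be central holds: the saddle point is central. At the transition state, S2-C9 is less advanced than C9-Br6. Along the path C9-Br6 changes before S2-C9, and the path has a single stage. The charge pair for the sulfur is S2 with a charge of 0.06 e at the reactant end of the path and S2 with a charge of 0.28 e at the transition state. For the leaving atom the pair is Br6 with a charge of -0.15 e at the reactant end of the path and Br6 with a charge of -0.71 e at the transition state.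

How high is the climb? Barriers are counted from the separated molecules; unless something else is named they are given in electronic energy, in a conductor-like polarizable continuum model of acetonitrile, at PBE0-D3(BJ)/def2-TZVP//B3LYP-D3(BJ)/ma-def2-SVP (with p functions on hydrogen); the geometries were optimised in that medium too. The overall step comes to a -4.4 kcal/mol reaction energy in electronic energy between the separate, relaxed molecules of the two sides at PBE0-D3(BJ)/def2-TZVP//B3LYP-D3(BJ)/ma-def2-SVP (with p functions on hydrogen) in a conductor-like polarizable continuum model of acetonitrile. The saddle point can be taken apart into its two partners. The electronic distortion energy of partner A at B3LYP-D3(BJ)/ma-def2-SVP (with p functions on hydrogen) in a conductor-like polarizable continuum model of acetonitrile, 0.8 kcal/mol, is smaller than that of partner B, 18.7 kcal/mol. The 0.8 kcal/mol of electronic energy to distort partner A, the 18.7 kcal/mol of electronic energy to distort partner B and the electronic interaction energy of -12.9 kcal/mol between them add up to the barrier of 6.6 kcal/mol in electronic energy above the separated molecules at B3LYP-D3(BJ)/ma-def2-SVP (with p functions on hydrogen) in a conductor-like polarizable continuum model of acetonitrile. The climb to the saddle point comes out as a 12.2 kcal/mol barrier in electronic energy above the separated molecules at PBE0-D3(BJ)/def2-TZVP//B3LYP-D3(BJ)/ma-def2-SVP (with p functions on hydrogen) in a conductor-like polarizable continuum model of acetonitrile. The blind forecast of 22.0 kcal/mol for the barrier in electronic energy above the separated molecules at PBE0-D3(BJ)/def2-TZVP//B3LYP-D3(BJ)/ma-def2-SVP (with p functions on hydrogen) in a conductor-like polarizable continuum model of acetonitrile was 9.8 kcal/mol too high.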